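`CC[C@:7]1(c2ccco2)[CH2:1][C:4](=O)[O:9]1>>CC[C:7](c1ccco1)=[O:9].O=[C:4]=[CH2:1]`

`CC[C@@:7]1(c2cc(F)cc(F)c2)[CH2:1][C:4](=O)[O:9]1>>CC[C:7](c1cc(F)cc(F)c1)=[O:9].O=[C:4]=[CH2:1]`

The two reactions drawn here belong to one class: read from left to right, each is a [2+2] cycloreversion of a beta-lactone to a ketene and a carbonyl compound.

The 2-furyl member and the 3,5-difluorophenyl member share one four-membered ring, made of three carbon atoms and one oxygen atom. Around that ring the labels run C1, C4, O9, C7 and back to C1: C1 is a methylene carbon, C4 is the carbonyl carbon of the lactone and carries an exocyclic oxygen, O9 is the ring oxygen, and C7 is a quaternary carbon bearing an ethyl group. In each reaction two ring bonds break, C1-C7 and O9-C4, and no bond forms between atoms that were apart. C1-C4 rises to a double bond, and C7-O9 rises to a double bond. The ring thereby opens into two molecules. One product is common to both reactions: ketene, with C1 and C4 as its two carbon atoms and the exocyclic oxygen on C4. The other product holds C7 and O9 as its carbonyl group, with the ethyl group still on C7. The one group that changes is the fourth substituent on C7, which sits directly on an atom at which a bond breaks, and it stays attached to C7 in the ketone. In the 2-furyl member it is a five-membered furan ring with one oxygen atom, attached through the carbon next to that oxygen. In the 3,5-difluorophenyl member it is a benzene ring with fluorine on both positions meta to the point of attachment. The ketones are accordingly ethyl 2-furyl ketone and ethyl 3,5-difluorophenyl ketone.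

Every barrier below is an electronic energy in the gas phase; a barrier means, for both members, the height above the reactant at its lowest located minimum; which barrier is the lower is said only for gaps over 1.0 kcal/mol; the geometries come from B3LYP-D3(BJ)/def2-SVP for both levels. At B3LYP/def2-SVP the calculation gives 45.0 kcal/mol for the 2-furyl member and 49.6 kcal/mol for the 3,5-difluorophenyl member, a gap of 4.6 kcal/mol with the 2-furyl member as the lower. At B3LYP-D3(BJ)/def2-SVP one finds a barrier of 44.5 kcal/mol for the 2-furyl member and of 49.1 kcal/mol for the 3,5-difluorophenyl member, a gap of 4.6 kcal/mol with the 2-furyl member as the lower. The change from B3LYP/def2-SVP to B3LYP-D3(BJ)/def2-SVP moves the 2-furyl member's barrier by -0.5 kcal/mol and the 3,5-difluorophenyl member's by -0.5 kcal/mol: taken as the 3,5-difluorophenyl member's barrier less the 2-furyl member's, the gap is +4.6 kcal/mol before the change and after, the same to the tenth. Over 88 counted pairs, made of 98 reactions of this class, 0.6 kcal/mol is the median size of a barrier's move and 0.1 kcal/mol that of a gap's; eight of ten gaps move by 0.4 kcal/mol or less; taken over the 66 pairs whose gap is called at B3LYP/def2-SVP: the same order at B3LYP-D3(BJ)/def2-SVP in 65, the other order in none, too close to call in 1; this pair is among those counted. Should a further pair of this class come up, take the gap at B3LYP/def2-SVP as the estimate of the gap at B3LYP-D3(BJ)/def2-SVP, usually to within 0.4 kcal/mol; the barriers themselves move at least twice as far: 0.6 kcal/mol in the median against 0.1 kcal/mol; what is counted is what the change of level does to a pair's gap, not the error of either level. The gap of this pair moves by 0.0 kcal/mol, which lies within the 0.4 kcal/mol that covers eight cases of ten; and the order stands: the lower barrier is the 2-furyl member's at B3LYP/def2-SVP and at B3LYP-D3(BJ)/def2-SVP.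

How often such an estimate holds was counted on some computed cases of the class; for further cases it may hold less often.

Outside that comparison, on the same geometries, the more reliable ωB97M-V/def2-TZVP gives barriers of 53.0 kcal/mol for the 2-furyl member and 55.7 kcal/mol for the 3,5-difluorophenyl member.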